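Trust nothing that cannot be read off the drawing, so start there: `c1ccc([N+:6](=[CH2:3])[O-:1])cc1.C[C:4]#[CH:2]>>C[C:4]1=[CH:2][O:1][N:6](c2ccccc2)[CH2:3]1`. In the nitrone on the left, N6 carries the phenyl ring and a formal positive charge. O1 sits on N6 with a formal negative charge, and C3 is a methylene end drawn double to N6. In the alkyne, C4 bears the methyl group, and C2 is the terminal carbon with its one hydrogen. On the right stands a ring of five atoms. Its order is C4, C2, O1, N6, C3, with the phenyl ring still on N6 and the methyl group still on C4.

The step drawn here, read from left to right, is a 1,3-dipolar cycloaddition of a nitrone to an alkyne.

What does the drawing demand? Two bonds form, C3-C4 and O1-C2, and the labels fix the pairing: the methyl-bearing carbon meets the methylene end, and the terminal carbon meets the oxygen. C3-N6 drops to a single bond. C4-C2 is drawn triple on the left and double on the right. N6-O1 is drawn single on both sides.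

The drawing shows the two ends of the step and leaves the path between them open. Numbers must fill that gap, and each needs its terms: energies are given in electronic energy at B3LYP-D3(BJ)/def2-SVP in the gas phase, unless something else is named, and a barrier is counted from the complex of the two partners. For the bonds, the bond orders are of Wiberg's kind, in the IAO basis and the charges are IAO charges.

How far apart are C3 and C4, and O1 and C2, at a point on the way up? At 25% of the stretch of the path in which the bonds change the electronic energy at B3LYP-D3(BJ)/def2-SVP in the gas phase is 13.2 kcal/mol above the complex of the two partners, with C3-C4 at 2.35 Å (bond order 0.20), O1-C2 at 2.27 Å (0.19).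

Where does the transition state lie? The transition state lies at 36% of the stretch of the path in which the bonds change. Judged by how far the bond changes have come, the transition state is early.

How high does it stand, and does a second level of theory return the same figure? The calculation gives a 14.5 kcal/mol barrier in electronic energy above the complex of the two partners at B3LYP-D3(BJ)/def2-SVP in the gas phase. Beside it stands a 17.7 kcal/mol barrier in electronic energy above the complex of the two partners at ωB97M-V/def2-TZVP//B3LYP-D3(BJ)/def2-SVP in the gas phase.

C3 and O1 are both bonded to N6, and C4 is bonded to C2. Do C3-C4 and O1-C2 change together, or one after the other? Along the path the bonds change in one stage. C3-C4 is half changed at 47% of the stretch of the path in which the bonds change, and O1-C2 is half changed at 55% of that stretch.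

What do the lengths and bond orders of C3-C4 and O1-C2 show further along? At 51% of the stretch of the path in which the bonds change the electronic energy at B3LYP-D3(BJ)/def2-SVP in the gas phase is 10.3 kcal/mol above the complex of the two partners, with C3-C4 at 1.99 Å (bond order 0.57), O1-C2 at 2.01 Å (0.49). The point at 51% of that stretch is not the path's end: its energy stands 56.5 kcal/mol above the minimum at the product end of the path. The step has a reaction energy in electronic energy between the minima at the two ends of the path at B3LYP-D3(BJ)/def2-SVP in the gas phase that comes to -46.2 kcal/mol.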